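What does it cost to join these two molecules? I write the step down: `S(c1nc(NC(Nc2cc(c(Cl)cc2)C(F)(F)F)=S)sn1)C[C:3]#[CH:1].c1cc(OC)ccc1[N:7]=[N+:9]=[N-:2]>>c1(ccc(OC)cc1)-[n:7]1[cH:1][c:3]([n:2][n:9]1)CSc1nc(NC(Nc2ccc(c(C(F)(F)F)c2)Cl)=S)sn1`.

The drawing shows a cycloaddition of an azide to a terminal alkyne that gives the 1,4-triazole.

Now I read the atoms. On the left, C1 is the terminal alkyne carbon and carries one hydrogen. C3 is its triple-bonded neighbour. C3 carries a methylene group, and that methylene is tied to a sulfur atom on the ring of the substrate. The sulfur-bearing ring, the carbon-sulfur double bond and the aryl ring with its chlorine and trifluoromethyl group are drawn unchanged on both sides.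

I turn to the anisyl azide. N7 is the nitrogen bonded to the aryl ring. N9 is the central nitrogen, and N2 is the terminal one. The methoxy group stands para to N7.

Then I read the product. C1-N7 forms. C3-N2 forms. In the product, N7, C1, C3, N2 and N9 make up one ring. C1 keeps its hydrogen, N7 keeps its aryl ring, and C3 keeps its methylene group.

I have my questions now. Is one of the forming bonds shorter than the other at the saddle point? What is left of the C1-C3 bond there, and of the N9-N2 bond? What is the barrier? Where does the product lie in energy?

Before I look at the bonds: charges and Wiberg bond orders come from GFN2-xTB. The source of energies and coordinates is OrbMol v2 (a neural network potential). The potential mimics ωB97M-V with def2-TZVPD. A small network taught on like steps at the potential's target DFT level corrected both geometries and energies.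

Lengths come first. C1-N7 in the transition structure, 2.14 Å, and C3-N2, 2.13 Å, are about the same.

Now the bond orders. The forming contacts show a C1-N7 bond order of 0.25 at the transition state and a C3-N2 bond order of 0.27.

I take the old multiple bonds next. The alkyne pair shows a C1-C3 bond order of 2.56, and the azide pair shows an N9-N2 bond order of 2.06.

I want a scale for those contacts. The finished ring has C1-N7 measuring 1.35 Å at the product end and a C3-N2 distance of 1.36 Å at the path's end.

That settles the geometry, and I move on to the energies.

For the energies, counting starts at the isolated molecules, with gas-phase electronic energy.

What does the joining cost? The computation gives a 13.2 kcal/mol barrier. The path was traced from one starting conformer.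

And the balance of the step? Beside that barrier stands a reaction energy that comes to -80.0 kcal/mol between the separate, relaxed molecules of the two sides.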